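`C=C/[C:1](N)=[N:2]\[C:4](=C)[CH3:7]>>C=C[C:1](N)([N:2]=[C:4]=C)[CH3:7]`

Which bond has come furthest at the transition state, the one that ties the methyl group to the isopropenyl carbon on nitrogen, or the new one from that methyl group to the amidine carbon?

As drawn, the reactant `C=C/[C:1](N)=[N:2]\[C:4](=C)[CH3:7]` is a vinyl amidine whose imine nitrogen bears an isopropenyl group. The product `C=C[C:1](N)([N:2]=[C:4]=C)[CH3:7]` is a ketenimine on a carbon that holds methyl, amino and vinyl groups. C7-C1 forms, and C7-C4 breaks.

Reactant end of the path, transition state, product end: in that order, the Wiberg orders (IAO basis, at B3LYP-D3(BJ)/def2-SVP) of the bonds that change: C7-C1 0.02, 0.27, 0.98; C7-C4 1.02, 0.35, 0.02; C4-N2 1.10, 1.70, 2.07; C1-N2 1.69, 1.14, 0.92.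

For the methyl group on its way across the nitrogen, among the bonds that form or break the one furthest along at the transition state is C7-C4, which breaks, at 67% of its change in bond order; the one least far along is C7-C1, which forms, at 26%. A synchronicity of 1 would mean that the bonds that form or break (C7-C1 and C7-C4) have all gone through the same share of their change in bond order at the transition state; it is 0.56, and the bonds that only change their order are not counted in it.

In e, and once more in the order reactant end of the path, transition state, product end, the labelled atoms bear these IAO charges, at B3LYP-D3(BJ)/def2-SVP: C7 -0.39, -0.57, -0.39; C4 0.13, 0.20, 0.21; N2 -0.33, -0.31, -0.24; C1 0.26, 0.31, 0.25.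

C7 is the carbon of the migrating methyl group, attached to the isopropenyl carbon at the start and to the amino-bearing carbon at the finish; of the three places it is at the transition state that C7 is most negative: by 0.18 e against the reactant end of the path, by 0.18 e against the product end. Summed without regard to sign, the charge on the labelled atoms is larger at the transition state than at either end of the path.

Reactant end of the path, transition state, product end: in that order, the sum of the Wiberg orders of the changing bonds that end at one atom: C7 (C7-C1 and C7-C4): 1.04, 0.62, 1.00, the transition state's the lowest of the three. Where a labelled atom with two or more changing bonds is more negative at the transition state than at either end of the path, the sum of these bonds' orders is lowest at the transition state, by 0.10 or more against both ends, in 95 of every 100 such atoms in the steps computed for this set as this one was, neither lowest nor highest by that much in 5, and highest in 0; C7 belongs to the 95 with the lowest sum at the transition state.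

With the reacting atoms C7, C4, N2 and C1 in a ring of four at the transition state, the calculation gives this methyl migration a barrier of 95.8 kcal/mol in electronic energy above the minimum at the reactant end of the path at ωB97M-V/def2-TZVP//B3LYP-D3(BJ)/def2-SVP in the gas phase.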